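Around the reacting atoms of `CCN[C:4](=O)[O:9][CH3:1]>>CCN[CH:4]=O.[O:9]=[CH2:1]` the drawing shows a carbamate: C4 is a carbonyl carbon bonded to the carbonyl oxygen, to a nitrogen that carries an ethyl group and one hydrogen, and to O9, and O9 carries the methyl carbon C1, one of whose three hydrogens is H1. What changes in this step is this: a carbon-hydrogen bond forms, a carbon-hydrogen bond breaks, a carbon-oxygen bond breaks and a carbon-oxygen single bond becomes a double bond; the class of this step holds steps that start from one molecule, taken from two public data sets and computed anew, that share one pattern of such changes with it. Of a structure only the changing bonds, and which of them have an atom in common, decide on membership; 9 non-hydrogen atoms is the largest member's size. The reactant is methyl ethylcarbamate, a neutral molecule with no formal charge on any atom. C4 bears no hydrogen as drawn, and C1 has O9 as its only non-hydrogen neighbour. H1 changes partner: C1-H1 breaks and C4-H1 forms. C4-O9 breaks, and O9-C1 rises to a double bond. At the saddle point C4, O9, C1 and H1 form a ring of four atoms. Two molecules result: ethylformamide `CCN[CH:4]=O`, an amide in which C4 now bears the former H1 where O9 stood, and formaldehyde `[CH2:1]=[O:9]`, in which C1, with its two remaining hydrogens, is double-bonded to O9. Both barriers are electronic energies in the gas phase, counted from the minimum at the reactant end of the path, on geometries from B3LYP-D3(BJ)/def2-SVP. From M06-2X/def2-TZVP to ωB97M-V/def2-TZVP this step's barrier goes from 95.7 kcal/mol to 93.3 kcal/mol: by -2.4 kcal/mol. Among the 64 steps of its class computed alike the median move is -2.3 kcal/mol; between -2.9 kcal/mol and -1.5 kcal/mol lie eight of ten: this step lies inside that span. Take the barrier at M06-2X/def2-TZVP of a next step computed alike and add the median of its class; the barrier at ωB97M-V/def2-TZVP should lie within 0.8 kcal/mol of that: of the steps counted, eight of ten or more bear that out. With nothing added this step's barriers at M06-2X/def2-TZVP and at ωB97M-V/def2-TZVP lie 2.4 kcal/mol apart; with the median added the sum reads 93.4 kcal/mol and misses by 0.1 kcal/mol: within the allowance. This step belongs to the 64 steps counted.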